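`C[CH:3](C)[NH:5][CH2:6][CH:4](N)O`

Two methyl groups and the amine nitrogen N5 sit on C3, and an amino group and a hydroxyl group sit on C4, in the reaction as drawn, `C[CH:3](C)[NH:5][CH2:6][CH:4](N)O>>C[C-:3](C)[NH+:5]=[CH2:6].N[CH2:4]O`. A class means here the same pattern of bonds that form, break or change their order, between the same elements; its members are steps of two public data sets, computed anew.

The reactant is one open chain, and no ring is drawn on either side of the arrow. C3 is the central carbon of an isopropyl group and carries H3 as its one hydrogen. N5 is a secondary amine nitrogen, bonded to C3 and to the methylene carbon C6 and carrying one hydrogen. C6 links N5 to C4, and C4 carries one hydrogen of its own beside its amino and hydroxyl groups. Read along the chain, the atoms run C3, N5, C6, C4, with H3 on C3 at one end.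

The C4-C6 bond breaks, and the one molecule comes apart into two. The C3-H3 bond breaks and the C4-H3 bond forms in the same step, so H3 passes from C3 to C4, from one fragment to the other. No bond to the methyl groups changes, nor any bond to the amino or hydroxyl group on C4, and N5 keeps its hydrogen. The drawing names the bonds that change; it carries no distances and no energies.

New in the nitrogen fragment is a double bond between N5 and C6, with a formal positive charge on N5 and a formal negative charge on C3, which now bears no hydrogen. The other fragment is aminomethanol, in which C4 now bears two hydrogens and has no carbon neighbour.

The geometries come from B3LYP-D3(BJ)/def2-SVP; the barriers, electronic energies in the gas phase, count from the minimum at the reactant end of the path. This step's barrier is 89.3 kcal/mol at M06-2X/def2-TZVP and 89.9 kcal/mol at ωB97M-V/def2-TZVP: it moves by +0.6 kcal/mol. Among the 48 steps of its class computed alike the median move is +0.3 kcal/mol; between -0.4 kcal/mol and +1.1 kcal/mol lie eight of ten: this step lies inside that span. A small median move, +0.3 kcal/mol: what counts on a next step of this class computed alike is the allowance, 0.8 kcal/mol around the barrier at M06-2X/def2-TZVP with the median added: it held in eight of ten or more of these steps. This step's own sum, 89.6 kcal/mol, misses its barrier at ωB97M-V/def2-TZVP by 0.3 kcal/mol: within the allowance; taken as it is, the barrier at M06-2X/def2-TZVP misses that at ωB97M-V/def2-TZVP by 0.6 kcal/mol; this step is one of the 48 steps counted.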